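`CN(C)C(=O)[C:8]1=[CH:9][CH2:5][CH2:6]1>>CN(C)C(=O)[C:8]([CH:9]=[CH2:5])=[CH2:6]`

`O=C(C(F)(F)F)[C:8]1=[CH:9][CH2:5][CH2:6]1>>O=C(C(F)(F)F)[C:8]([CH:9]=[CH2:5])=[CH2:6]`

The two reactions shown share their class: either one, taken from left to right as drawn, is an electrocyclic ring opening of a cyclobutene.

One group separates the two structures: C8 carries a dimethylcarbamoyl group in the dimethylcarbamoyl member and a trifluoroacetyl group in the trifluoroacetyl member. On the left-hand side of each reaction stands a four-membered carbon ring, with the atoms C8, C9, C5 and C6 in that sequence around it, C8 and C9 joined by the ring's double bond, and C5 and C6 as its two methylene carbons. On the right-hand side stands an open chain of the same four carbons, running C6, C8, C9, C5, with a methylene end at C6 and another at C5. The same changes apply to both reactions. C5-C6 breaks, so the ring is gone and the right-hand side has no bond between these two atoms. C5-C9 rises to a double bond. C8-C6 rises to a double bond. C9-C8 drops to a single bond. The changed group sits directly on C8, an atom whose bonds change, on both sides of each reaction. It is joined to C8 through its carbonyl carbon. The part that differs stands on that carbonyl carbon, next to C8: a dimethylamino nitrogen in the dimethylcarbamoyl member, a trifluoromethyl carbon in the trifluoroacetyl member.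

Either member's reaction energy is a difference between the reactant and the product, each at its lowest located minimum: right-hand side less left-hand side; what is compared throughout is the electronic reaction energy at B3LYP-D3(BJ)/def2-SVP; a difference of 1.0 kcal/mol or less is too close to call; above that, the lower reaction energy is the more negative or less positive one; in the solvent model no structure is relaxed again: reactants and products stand as optimised in the gas phase. The reaction energies in the gas phase are -8.1 kcal/mol (the dimethylcarbamoyl member) and -4.3 kcal/mol (the trifluoroacetyl member); the two differ by 3.8 kcal/mol, with the dimethylcarbamoyl member the lower. The dimethylcarbamoyl member has a reaction energy of -8.7 kcal/mol in a conductor-like polarizable continuum model of acetonitrile, the trifluoroacetyl member one of -3.9 kcal/mol: a difference of 4.8 kcal/mol, and the dimethylcarbamoyl member lies lower. The trifluoroacetyl member's reaction energy less the dimethylcarbamoyl member's equals the energy of an exchange on paper, in which the trifluoroacetyl member's reaction runs forwards and the dimethylcarbamoyl member's backwards. Putting the conductor-like model of acetonitrile in place of the gas phase shifts the dimethylcarbamoyl member's reaction energy by -0.6 kcal/mol and the trifluoroacetyl member's by +0.4 kcal/mol; that takes the difference from +3.8 kcal/mol to +4.8 kcal/mol: a change of 1.0 kcal/mol. The count for this class covers 177 pairs built from 120 reactions: the median sizes are 0.6 kcal/mol for the shift of a reaction energy and 0.3 kcal/mol for the change of a difference; in eight pairs out of ten the change stays at 0.7 kcal/mol or less; of 114 pairs with a lower member in the gas phase, that member is still the lower in the conductor-like model of acetonitrile in 107, the other one in none, and the call is too close in 7; this pair was itself counted. Looking ahead to the next pair of this class, take the difference as it stands in the gas phase and use that value in the conductor-like model of acetonitrile: eight pairs out of ten stay within 0.7 kcal/mol; in 107 of the 114 ranked pairs the lower member stays the same; single reaction energies are shifted at least twice as much, 0.6 kcal/mol against 0.3 kcal/mol in the median; agreement between the two settings is counted; the accuracy of the continuum model is a separate matter. The rule, applied to this pair, misses by 1.0 kcal/mol, outside the 0.7 kcal/mol allowed; the ranking is the same both times: the dimethylcarbamoyl member lies lower in the gas phase and in the conductor-like model of acetonitrile.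

How often such an estimate holds was counted on some computed cases of the class; for further cases it may hold less often.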